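`CO/[CH:5]=[CH:6]/[CH:2]=[CH2:4].O=C1C=C(Br)C(=O)[CH:7]=[CH:8]1`

Look at the ring of six atoms in which the bonds change: C4, C2, C6 and C5 come from the diene `[CH2:4]=[CH:2]/[CH:6]=[CH:5]/OC`, and C7 and C8 come from `O=C1[CH:8]=[CH:7]C(=O)C(Br)=C1`. C4 is the methylene end of the chain, and C5 carries the methoxy group. The bromine stands on the other carbon-carbon double bond of the second molecule, outside this ring of reacting atoms. Two new bonds close the ring, C4-C7 and C5-C8. C2-C6 rises to a double bond. C4-C2, C6-C5 and C7-C8 each drop to a single bond. The transition state is exo. As drawn, from left to right, this step is a Diels-Alder reaction.

So what is "the barrier" of this one saddle point? How high is it, where do you start counting, and what happens to the number when you change the level or surround the molecules with a medium? To follow the count, note that energies are given in electronic energy at ωB97M-V/def2-TZVP//B3LYP-D3(BJ)/def2-SVP in the gas phase, unless something else is named, and a barrier is counted from the separated molecules. How high is it, then? The calculation finds a barrier in electronic energy above the separated molecules at ωB97M-V/def2-TZVP//B3LYP-D3(BJ)/def2-SVP in the gas phase that comes to 14.5 kcal/mol.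

Is there another place to start the count? Yes: the same saddle point also has a barrier in electronic energy above the complex of the two partners at ωB97M-V/def2-TZVP//B3LYP-D3(BJ)/def2-SVP in the gas phase that comes to 19.6 kcal/mol. You now have two starting points for one climb. How far apart do they lie? Counted from the complex of the two partners the barrier in electronic energy at B3LYP-D3(BJ)/def2-SVP in the gas phase is 9.4 kcal/mol higher than counted from the separated molecules. Keep basis-set superposition in mind: with a double-zeta basis, partners that sit close use each other's basis functions, so the complex and the saddle point both come out a few kcal/mol too low relative to the separated molecules.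

Now keep the optimised structures as they stand and change the level alone. What does each level give? On the geometries optimised at B3LYP-D3(BJ)/def2-SVP, the saddle point's and those of the minima on both sides, the barrier in electronic energy above the separated molecules in the gas phase comes to 7.3 kcal/mol at B3LYP-D3(BJ)/def2-SVP, 18.7 kcal/mol at B3LYP/6-31G(d), 11.3 kcal/mol at B3LYP-D3(BJ)/def2-TZVP, 8.2 kcal/mol at PBE0-D3(BJ)/def2-TZVP and 14.5 kcal/mol at ωB97M-V/def2-TZVP. You can also set these numbers one at a time against the level of the geometry. To begin with, set against B3LYP-D3(BJ)/def2-SVP, B3LYP/6-31G(d)//B3LYP-D3(BJ)/def2-SVP raises the barrier, counted from the separated molecules, by 11.4 kcal/mol, both in electronic energy in the gas phase. Then, set against B3LYP-D3(BJ)/def2-SVP, B3LYP-D3(BJ)/def2-TZVP//B3LYP-D3(BJ)/def2-SVP raises the barrier, counted from the separated molecules, by 4.0 kcal/mol, both in electronic energy in the gas phase. Finally, set against B3LYP-D3(BJ)/def2-SVP, PBE0-D3(BJ)/def2-TZVP//B3LYP-D3(BJ)/def2-SVP moves the barrier, counted from the separated molecules, by 0.9 kcal/mol, which counts as about the same, both in electronic energy in the gas phase.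

What about a continuum around the molecules? Two solvents come with two models each. In the first pair, going from the gas phase to a conductor-like polarizable continuum model of acetonitrile at B3LYP-D3(BJ)/def2-SVP, in electronic energy, lowers the barrier, counted from the separated molecules, by 1.5 kcal/mol, and going from the gas phase to the SMD (solvation model based on density) continuum model of acetonitrile at B3LYP-D3(BJ)/def2-SVP, in electronic energy, lowers the barrier, counted from the separated molecules, by 1.1 kcal/mol. In the second pair, going from the gas phase to a conductor-like polarizable continuum model of toluene at B3LYP-D3(BJ)/def2-SVP, in electronic energy, moves the barrier, counted from the separated molecules, by 0.7 kcal/mol, which counts as about the same, and going from the gas phase to the SMD (solvation model based on density) continuum model of toluene at B3LYP-D3(BJ)/def2-SVP, in electronic energy, moves the barrier, counted from the separated molecules, by 0.2 kcal/mol, which counts as about the same.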